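`CC(C)(c1ccoc1)[C:8]#[CH:5].C[BH:3]C`

C8 is the internal alkyne carbon, and it carries a quaternary carbon bearing two methyl groups and a furan ring. C5 is the terminal alkyne carbon. B3 carries two methyl groups and the hydrogen H3. The step as drawn is `CC(C)(c1ccoc1)[C:8]#[CH:5].C[BH:3]C>>CC(C)(c1ccoc1)[C:8](=[CH2:5])[B:3](C)C`.

As drawn, from left to right, this step is a hydroboration of an alkyne by a free monomeric borane, boron and hydrogen adding to one side over four centres.

In the drawn product C8-B3 is a new bond and C5-H3 is a new bond, while B3-H3 is lost. Boron thus ends on the carbon next to the quaternary centre.

What could one foresee from this much? The forecaster reasoned that boron would be going to the more substituted carbon, the disfavoured direction. The forecaster expected the quaternary carbon beside C8 to press on the methyl groups of boron as the new bond grew. It reasoned that those methyl groups would make boron a weaker Lewis acid. Both effects should raise the barrier. The forecaster reasoned that a weak boron-hydrogen bond and one pi component would be traded for a strong carbon-hydrogen bond and a carbon-boron bond. That trade should release energy, and the forecaster expected the neighbouring quaternary carbon to trim a part of it.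

Before any number, the terms of the count have to be fixed: unless something else is named, an energy here is an electronic energy at ωB97M-V/def2-TZVP on geometries from B3LYP-D3(BJ)/def2-SVP in the gas phase, and a barrier is counted from the separated molecules.

How high, then, is the saddle point? The calculation finds a 3.1 kcal/mol barrier in electronic energy above the separated molecules at ωB97M-V/def2-TZVP//B3LYP-D3(BJ)/def2-SVP in the gas phase.

The blind forecast of 14.0 kcal/mol for the barrier in electronic energy above the separated molecules at ωB97M-V/def2-TZVP//B3LYP-D3(BJ)/def2-SVP in the gas phase came out 10.9 kcal/mol too high.

But is a bare electronic energy the barrier that matters? The first correction brings a 5.5 kcal/mol barrier in electronic energy with zero-point energy above the separated molecules at ωB97M-V/def2-TZVP//B3LYP-D3(BJ)/def2-SVP in the gas phase. Next comes a 4.5 kcal/mol barrier in enthalpy above the separated molecules at ωB97M-V/def2-TZVP//B3LYP-D3(BJ)/def2-SVP in the gas phase.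

What enters the rate of a step is the work of carrying the molecules up to the transition state, with heat and entropy terms included. For this step the calculation has an 18.2 kcal/mol barrier in free energy (harmonic, 1 atm) above the separated molecules at ωB97M-V/def2-TZVP//B3LYP-D3(BJ)/def2-SVP in the gas phase.

Does the handling of soft vibrations matter? The other treatment gives an 18.7 kcal/mol barrier in free energy (low modes after Grimme, 1 atm) above the separated molecules at ωB97M-V/def2-TZVP//B3LYP-D3(BJ)/def2-SVP in the gas phase. And the standard state? Changing it gives a 16.3 kcal/mol barrier in free energy (harmonic, 1 M) above the separated molecules at ωB97M-V/def2-TZVP//B3LYP-D3(BJ)/def2-SVP in the gas phase, and changing both gives a 16.8 kcal/mol barrier in free energy (low modes after Grimme, 1 M) above the separated molecules at ωB97M-V/def2-TZVP//B3LYP-D3(BJ)/def2-SVP in the gas phase.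

Are the separated molecules the right zero? The two partners also form a complex. From that minimum the same saddle point stands at an 8.0 kcal/mol barrier in electronic energy above the complex of the two partners at ωB97M-V/def2-TZVP//B3LYP-D3(BJ)/def2-SVP in the gas phase. The matching free-energy count shows an 11.6 kcal/mol barrier in free energy (harmonic, 1 atm) above the complex of the two partners at ωB97M-V/def2-TZVP//B3LYP-D3(BJ)/def2-SVP in the gas phase.

How far apart do the two zeros lie on the geometry method itself? Counted from the complex of the two partners the barrier in electronic energy at B3LYP-D3(BJ)/def2-SVP in the gas phase is 5.8 kcal/mol higher than counted from the separated molecules. Keep basis-set superposition in mind: with a double-zeta basis, partners that sit close use each other's basis functions, so the complex and the saddle point both come out a few kcal/mol too low relative to the separated molecules.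

Where does the step lead? The path closes with a -42.6 kcal/mol reaction energy in electronic energy between the minima at the two ends of the path at ωB97M-V/def2-TZVP//B3LYP-D3(BJ)/def2-SVP in the gas phase. The geometry method reports a -45.0 kcal/mol reaction energy in electronic energy between the minima at the two ends of the path at B3LYP-D3(BJ)/def2-SVP in the gas phase. The separate molecules show a -47.5 kcal/mol reaction energy in electronic energy between the separate, relaxed molecules of the two sides at ωB97M-V/def2-TZVP//B3LYP-D3(BJ)/def2-SVP in the gas phase.

The blind forecast of -36.0 kcal/mol for the reaction energy in electronic energy between the separate, relaxed molecules of the two sides at ωB97M-V/def2-TZVP//B3LYP-D3(BJ)/def2-SVP in the gas phase came out 11.5 kcal/mol too high.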